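Exam question: for the step `C1[C@H]([C@]2(C)Cc3c(O2)c(ccc3OC)C(=O)O)CC[C@@]([OH:6])(C)[C@@H]1O.C[C:4]([n+:8]1ccn(c1)C)=O.[O-:2][C:5](=O)C>>O[C@@H]1C[C@@H](CC[C@]1(C)[O:6][C:4](C)=O)[C@]1(C)Cc2c(ccc(c2O1)C(O)=O)OC.C[C:5](=O)[OH:2].c1[n:8]ccn1C`, how high does the barrier lie, and how long are O6-C4 and C4-N8 at the saddle point?

The forecaster reasoned that the acetyl methylimidazolium would be a very strong acylating agent, because its ring nitrogen should donate little into the carbonyl and the leaving group should depart as a neutral molecule. It concluded that this would favour a low intrinsic barrier. The forecaster expected two costs to raise that barrier. It pictured the reactants in the gas phase as a tightly bound ion pair that would give up part of its stabilization on reorganizing. It judged that the fully substituted ring carbon bearing O6 would make the approach to C4 harder. The forecaster thought that help from the neighbouring hydroxyl group might offset this only partly. It concluded that the barrier would stand above the low intrinsic value. The forecaster argued that a strong electrophile and a clearly downhill step should leave the new bond O6-C4 long at the saddle point. It expected C4-N8 to stretch from its weak ground-state length as C4 pyramidalized.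

The drawn structures give the frame for the answer. O6 bears H6 and stands on a carbon of the six-membered ring that also carries a methyl group, and the neighbouring ring carbon bears a hydroxyl group. C4 is the carbonyl carbon of the acetyl group, bonded to N8 of the positively charged ring. O2 is the oxygen of the acetate that carries the negative charge as drawn. In the products O6-C4 is the new ester bond, the former H6 sits on O2, and the methylimidazole ring is neutral.

The change drawn is an acyl transfer from an acyl imidazolium ion to an alcohol, with a carboxylate taking the proton.

OrbMol v2 (a neural network potential) produced geometries and energies. The potential imitates ωB97M-V/def2-TZVPD. Each electronic energy carries a correction from a small network taught on similar steps at the potential's target DFT level.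

The measure is gas-phase electronic energy, from the path's first minimum; at the start of the path the molecules lie together as a single complex.

How large is the barrier? The computation shows an activation barrier of 16.6 kcal/mol. The blind guess of 14.0 kcal/mol for the barrier proved 2.6 kcal/mol too low. Just one starting conformer and arrangement of the partners was followed.

What about the proton H6? The optimised structures have O6-H6 at 1.00 Å at the path's reactant end and H6-O2 measuring 0.98 Å at the path's product end. Beside them stand O6-H6 measuring 1.40 Å at the transition state and H6-O2 measuring 1.07 Å at the saddle.

Wiberg bond orders were computed with GFN2-xTB. The bonds of the hydrogen carry a bond order of 0.21 for O6-H6 at the transition state and a bond order of 0.61 for H6-O2. The acetate's carbon-oxygen bond has a bond order of 1.27 for C5-O2. The two bonds at the acetyl carbon have a bond order of 0.48 for O6-C4 and a bond order of 0.76 for C4-N8.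

Now the lengths that the question asks for. The geometries have O6-C4 of length 1.37 Å at the path's product end and O6-C4 measuring 1.80 Å at the transition state. For the ester bond, the guess of 1.75 Å for O6-C4 ended up 0.05 Å too short. The bond to the ring nitrogen appears with a C4-N8 distance of 1.45 Å at the reactant end and C4-N8 measuring 1.55 Å in the transition structure. The forecast of 1.62 Å for C4-N8 turned out 0.07 Å too long. Electronic energies contain no zero-point energy, while a hydrogen moves in this step. A hydrogen bond that is not drawn joins a hydroxyl hydrogen that stays on its atom to an oxygen (one bond from C5) at all three points. At the end of this path the imidazole has left the carbon; a shallow tetrahedral adduct on the way is not ruled out at the reference level.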